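`CN(C)C(=O)[C@@:7]1(C(F)(F)F)[CH2:4][C:9](=O)[O:1]1`

Look at the reactant and begin with what sits on its ring. It is a four-membered lactone. C7 is the ring carbon that carries the substituents: a trifluoromethyl group and a dimethylamide group, the latter joined through its carbonyl carbon. C7 also holds the ring oxygen O1 and the methylene carbon C4, and with these four different partners it is the one stereocentre as drawn. C4 has two hydrogens and its two ring neighbours, C7 and C9. C9 is the lactone's carbonyl carbon: it bears a double-bonded oxygen and is tied to O1 and to C4.

Now you need the whole reaction as drawn: `CN(C)C(=O)[C@@:7]1(C(F)(F)F)[CH2:4][C:9](=O)[O:1]1>>CN(C)C(=O)[C:7](C(F)(F)F)=[CH2:4].O=[C:9]=[O:1]`.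

What has happened from left to right? Count the atoms and you find that nothing has been added: one molecule has become two. On the right stand an alkene that keeps both groups on C7, and carbon dioxide, which holds C9 and O1. Which bonds must change? C4-C9 breaks and C7-O1 breaks, in the same step, and the ring is gone. What becomes of the atoms left behind? C4-C7 rises to a double bond, and C4 is now the methylene end of the alkene. O1-C9 rises to a double bond, and C9 now carries two double-bonded oxygens. With that the stereocentre at C7 is gone too. Do you see any bond forming between atoms that were apart? None does: each bond that gains order links atoms already joined in the ring. The dimethylamide and trifluoromethyl groups keep all their bonds as drawn.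

So how high is the saddle point between these two ends of the step?

Each number in a solvent rests on single points at the gas-phase geometries, in electronic energy at B3LYP-D3(BJ)/def2-SVP, and is set against the gas phase; the barrier is counted from the minimum at the reactant end of the path; up to 0.5 kcal/mol counts as about the same. For this extrusion of carbon dioxide the calculation gives a barrier of 43.1 kcal/mol in the gas phase. In the conductor-like model acetonitrile lowers the barrier by 1.5 kcal/mol and toluene lowers it by 0.8 kcal/mol. In SMD acetonitrile lowers the barrier by 1.5 kcal/mol and toluene lowers it by 0.7 kcal/mol. The conductor-like model and SMD lie within 0.5 kcal/mol of each other in the barrier, for each solvent. Charges are IAO charges. The labelled atoms are the ring oxygen O1, the carbonyl carbon C9, the methylene carbon C4 and the substituted ring carbon C7; at them C4-C9 breaks, C7-O1 breaks, C4-C7 rises to a double bond and O1-C9 rises to a double bond. At the transition state the labelled atoms bear 0.25 e more charge, signs aside, than at the reactant end of the path. Of every 100 steps computed alike whose labelled atoms bear over 0.10 e more charge, signs aside, at the transition state, acetonitrile in the conductor-like model lowers the barrier in 64, leaves it about the same in 21 and raises it in 15: this step is one of the 64 with the lower barrier; in SMD acetonitrile lowers this step's barrier. On the same geometries the more reliable ωB97M-V/def2-TZVP gives this step a gas-phase barrier of 51.1 kcal/mol.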